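Begin at the reactant end of the path, before any bond has started to change. What do you have in front of you? Two separate molecules, and the step as drawn runs `CC[CH:9]=[N+:3]=[N-:5].C[C:1]#[C:8]c1ncco1>>CC[C@H:9]1[N:3]=[N:5][C:8](c2ncco2)=[C:1]1C`. As drawn, from left to right, this step is a 1,3-dipolar cycloaddition of a diazo compound to an alkyne.

Take the left partner, `CC[CH:9]=[N+:3]=[N-:5]`. The atoms that matter are C9, N3 and N5. C9 is double-bonded to N3, and N3 is double-bonded to N5. N3 carries the formal positive charge, N5 the formal negative charge. What sits on C9? One hydrogen and an ethyl group.

Now the right partner, `C[C:1]#[C:8]c1ncco1`. Its triple bond joins C1 and C8. C1 carries a methyl group. C8 carries an oxazole ring, attached through the ring carbon that stands between the ring nitrogen and the ring oxygen. So both alkyne carbons bear a substituent, and neither bears a hydrogen.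

Which atoms have to meet? Read the product, `CC[C@H:9]1[N:3]=[N:5][C:8](c2ncco2)=[C:1]1C`. Two bonds form, C9-C1 and N5-C8, and they tie the ends of the two partners into one ring of C9, N3, N5, C8 and C1. Every atom of both partners stays in the product.

Look at each forming bond. C9-C1 joins the carbon with the ethyl group to the carbon with the methyl group. N5-C8 joins a nitrogen with no substituent to the carbon with the oxazole ring.

And the bonds that were there already? C9-N3 drops to a single bond. C1-C8 drops to a double bond, and that double bond lies inside the new ring, with the methyl group on C1 and the oxazole ring on C8. N3-N5 is drawn double on both sides of the arrow, and the formal charges on N3 and N5 are gone in the product. C9 ends with four single bonds, to the ethyl group, to its hydrogen, to N3 and to C1, and it is drawn as a stereocentre. The oxazole ring itself changes none of its drawn bonds. At the saddle point, C9, N3, N5, C8 and C1 form a ring of five atoms.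

A bond's progress is the share made of its change in Wiberg bond order from end to end of the path; the energies, electronic, in the gas phase, at B3LYP-D3(BJ)/def2-SVP, count from the complex of the two partners. 18.2 kcal/mol up to the saddle point, -50.9 kcal/mol from end to end of the path. The saddle point in numbers: C9-C1 2.20 Å (bond order 0.32) and N5-C8 2.44 Å (bond order 0.20). The 277 steps of its class, computed alike, have a median of 26% for how far the two forming bonds have come at the saddle point, and eight of ten lie between 23% and 29%; here it is 25% on the mean: this step lies inside that span. Cut in two at their median reaction energy, -44.4 kcal/mol, these steps part so: the more downhill half has its saddle points at a median of 25%, the other half at 28%: in this class the bonds have come less far at the saddle points of the more downhill steps; this step is of the more downhill half. Three classes computed alike, in the order of their median reaction energies, each with that median and with the median of how far the bonds have come at its saddle points: this step's class, 277 steps: -44.4 kcal/mol, 26%; a six-electron ring closure of a dienylketene to a cyclohexa-2,4-dienone, 176 steps: -29.4 kcal/mol, 26%; a cheletropic loss of sulfur dioxide from a 2,7-dihydrothiepine 1,1-dioxide to a hexa-1,3,5-triene whose middle double bond is cis along the chain, 106 steps: +12.3 kcal/mol, 64%. Within 3 points of the median of this step's class: there lie eight of ten or more of its steps, and so much a next step of the class has to allow for; less far the more downhill that next step is. At the more reliable ωB97M-V/def2-TZVP the median reaction energy for the cheletropic loss of sulfur dioxide from a 2,7-dihydrothiepine 1,1-dioxide to a hexa-1,3,5-triene whose middle double bond is cis along the chain would be about +22 kcal/mol in place of +12.3 kcal/mol.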